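`C1CCC([C@@H:3]2[CH:7]=[CH:1][S:2]2)C1`

A cyclopentyl group sits on C3 of `C1CCC([C@@H:3]2[CH:7]=[CH:1][S:2]2)C1`, and the step leads from this molecule to `C1CCC(/[CH:3]=[CH:7]/[CH:1]=[S:2])C1`. As drawn, from left to right, this step is a four-electron ring opening of a 2H-thiete. The reactant has a four-membered ring of one sulfur and three carbons, in which S2 is bonded to C1 and C3, and C1 and C7 share the ring's double bond. C3 is the saturated ring carbon and the molecule's one stereocentre: besides S2 and C7, it bears a hydrogen and the cyclopentyl group. C1 and C7 each bear one hydrogen, and S2 bears no substituent. S2-C3 breaks, and the ring opens. S2-C1 rises to a double bond, giving a thioaldehyde with S2 as the terminal atom of an open chain. C7-C3 rises to a double bond, with the cyclopentyl group and C1 drawn trans across it. C1-C7 drops to a single bond, which links the two new double bonds. Both barriers start from the reactant at its lowest located minimum; B3LYP-D3(BJ)/def2-SVP is the level of geometries, harmonic frequencies and energies alike; the gas is ideal, 1 atm, 298.15 K; in this class one molecule passes through the saddle point. Zero-point energy, thermal enthalpy and entropy all change on the way up; the first two changes, and minus the temperature times the third, make the electronic barrier a free energy of activation. A correction of -2.7 kcal/mol leads from this step's barrier of 21.9 kcal/mol in electronic energy to 19.2 kcal/mol in free energy. -1.6 kcal/mol is the entropy term by itself: translation and nearly all rotation of the single molecule carry through to the saddle point unchanged. 106 steps of the class are counted: their median correction is -1.2 kcal/mol, and four of five run from -1.9 kcal/mol to -0.5 kcal/mol; this step's correction lies under that range. The electronic barrier of a further step, lowered by 1.2 kcal/mol, estimates the barrier in free energy; the margin, 0.7 kcal/mol, was enough for at least four in five counted steps. Applied here the rule yields 20.7 kcal/mol, the calculation 19.2 kcal/mol; that leaves 1.5 kcal/mol, which is outside the margin.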